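Here is the step on the board: `COC(OC)[C:3]#[N+:9][N-:2][CH:4]=[CH2:8]>>COC(OC)[C:3]1=[N:9][N:2]=[CH:4][CH2:8]1`. Let us read the drawing from the left. C3 carries a dimethoxymethyl group and is joined by a triple bond to N9, which bears the formal plus charge. N2 stands next to N9 and bears the formal minus charge, and N2 also carries the vinyl group, made of C4 and the methylene end C8. C3 and C8 are the two ends of this chain, so the new bond C3-C8 closes a ring of five atoms: C3, N9, N2, C4 and C8. On the right, C3-N9 is drawn as a double bond, N2-C4 rises to a double bond and C4-C8 drops to a single bond. As drawn, from left to right, this step is a 1,5-electrocyclisation of an N-vinyl nitrile imine.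

How high is the saddle point between these two structures? And when we say "the barrier", which number do we mean, and counted from where? We start by writing our terms on the board: the level is ωB97M-V/def2-TZVP//B3LYP-D3(BJ)/def2-SVP in the gas phase and the energies are given in electronic energy, unless something else is named; a barrier is counted from the reactant at its lowest located minimum. On those terms the step has a barrier in electronic energy above the reactant at its lowest located minimum at ωB97M-V/def2-TZVP//B3LYP-D3(BJ)/def2-SVP in the gas phase that comes to 13.3 kcal/mol.

Now we go through the kinds of energy, one at a time, starting from that bare electronic number. With the zero-point term in place we have a barrier in electronic energy with zero-point energy above the reactant at its lowest located minimum at ωB97M-V/def2-TZVP//B3LYP-D3(BJ)/def2-SVP in the gas phase that comes to 12.6 kcal/mol. Moving on to enthalpy, the step shows a barrier in enthalpy above the reactant at its lowest located minimum at ωB97M-V/def2-TZVP//B3LYP-D3(BJ)/def2-SVP in the gas phase that comes to 11.9 kcal/mol. The harmonic free energy comes next, and there we write down a barrier in free energy (harmonic, 1 atm) above the reactant at its lowest located minimum at ωB97M-V/def2-TZVP//B3LYP-D3(BJ)/def2-SVP in the gas phase that comes to 14.1 kcal/mol.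

What about the soft vibrations? The treatment of low modes after Grimme gives each vibration an entropy between that of a harmonic oscillator and that of a free rotor, closer to the rotor the softer the vibration, while zero-point energy and enthalpy stay harmonic. With that treatment the step has a barrier in free energy (low modes after Grimme, 1 atm) above the reactant at its lowest located minimum at ωB97M-V/def2-TZVP//B3LYP-D3(BJ)/def2-SVP in the gas phase that comes to 13.5 kcal/mol.

The standard state is the last thing to change on this list. Taking the molar state with harmonic modes, we write a barrier in free energy (harmonic, 1 M) above the reactant at its lowest located minimum at ωB97M-V/def2-TZVP//B3LYP-D3(BJ)/def2-SVP in the gas phase that comes to 14.1 kcal/mol. The molar state with the Grimme treatment brings a barrier in free energy (low modes after Grimme, 1 M) above the reactant at its lowest located minimum at ωB97M-V/def2-TZVP//B3LYP-D3(BJ)/def2-SVP in the gas phase that comes to 13.5 kcal/mol.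

From where do we count? Only one molecule takes part in this step. The path itself has a minimum at its reactant end, and that is a starting point of its own. Counted from there, the step carries a barrier in electronic energy above the minimum at the reactant end of the path at ωB97M-V/def2-TZVP//B3LYP-D3(BJ)/def2-SVP in the gas phase that comes to 13.3 kcal/mol.

Where does the step lead? The step has a -38.3 kcal/mol reaction energy in electronic energy between the minima at the two ends of the path at B3LYP-D3(BJ)/def2-SVP in the gas phase. The step shows a -50.2 kcal/mol reaction energy in electronic energy between the minima at the two ends of the path at ωB97M-V/def2-TZVP//B3LYP-D3(BJ)/def2-SVP in the gas phase.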